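Groups at the reacting atoms, straight off the drawing `N=[C:4]=[N+:3]=[CH-:7].C=[CH2:8]>>[H]/N=[C:4](\[N:3]=[CH2:7])[CH:8]=C`: C4 sits between N3 and a terminal nitrogen bearing one hydrogen and has no hydrogen of its own, C7 is bonded to N3 and bears one hydrogen, and C8 bears H8, one further hydrogen and a double bond to a methylene end. In this step, as in every member of its class, a carbon-carbon bond forms, a carbon-hydrogen bond forms, a carbon-hydrogen bond breaks and a carbon-nitrogen double bond becomes a single bond; the members are steps that start from two molecules, all from a public data set and recomputed here. Membership goes by the changing bonds and by which of them share an atom, not by what else the molecules bear; the largest member has 9 non-hydrogen atoms. The chain molecule `[CH-:7]=[N+:3]=[C:4]=N` has four heavy atoms in a row, the terminal nitrogen, C4, N3 and C7, linked by three double bonds as drawn, with the formal positive charge on N3 and the formal negative charge on C7. Those two hydrogens are all that it bears. The other molecule, `C=[CH2:8]`, is ethene, and C8 is one of its two carbons. Two bonds form: C4-C8 joins the chain to ethene, and C7-H8 puts H8 on the end carbon of the chain. C8-H8 breaks. C4-N3 drops to a single bond. What is new in the product `[H]/N=[C:4](/[CH:8]=C)[N:3]=[CH2:7]`: C4 now bears a vinyl group through C8, C8 is left with one hydrogen, C7 now bears two hydrogens, the former H8 among them, and neither N3 nor C7 carries a formal charge. The two barriers are taken from the separated molecules; one level serves throughout, B3LYP-D3(BJ)/def2-SVP, for geometries and harmonic frequencies too; free energies are for ideal gases at 1 atm each, 298.15 K; in this class two molecules meet at the saddle point. The Gibbs free energy of activation is the electronic barrier plus the changes in zero-point energy and thermal enthalpy, plus the entropy term, which is minus the temperature times the change in entropy. A correction of +11.6 kcal/mol leads from this step's barrier of 8.5 kcal/mol in electronic energy to 20.1 kcal/mol in free energy. At the saddle point the two partners travel and tumble as one body; the free motion that is lost shows in the entropy term, +11.1 kcal/mol by itself. Four in five of 47 counted steps of the class show a correction from +8.0 kcal/mol to +11.7 kcal/mol, median +9.7 kcal/mol; this step's correction lies inside that range. A margin of 2.0 kcal/mol around the electronic barrier plus 9.7 kcal/mol took in at least four in five of these steps: keep it for a further step. Here: 8.5 kcal/mol plus 9.7 kcal/mol makes 18.2 kcal/mol, against 20.1 kcal/mol computed: 1.9 kcal/mol apart, inside the margin.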